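Stand with me at the reactant end of the path, where every bond is still as drawn. The molecule is `C=[C:5](C(C)N)[N+:1]#[C-:4]`. Look at C5: it is one carbon of a terminal double bond, it carries a side chain with a methyl group and an amino group, and it holds the isocyanide group through nitrogen N1. N1 bears the formal positive charge and is triply bonded to C4, the end carbon, which bears the formal negative charge.

Now look at the product, `C=[C:5](C(C)N)[C:4]#[N:1]`. What is different? The same two atoms, N1 and C4, are still triply bonded, but the unit is turned round: C5 now holds C4, and N1 is the free end. The formal charges are gone. The double bond, the methyl group and the amino group stand where they stood.

So the list of changes is brief. C5-C4 forms. C5-N1 breaks. That makes two bonds, and both of them involve C5. On the way, C5, N1 and C4 are the three reacting atoms, and at the transition state they make a ring of three atoms.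

What do you want to know about such a migration? Let me put the questions. Does the path run through an intermediate? Where on it does the transition state lie? How high is the barrier? And at what point does each of the two bonds reach the middle of its change?

Two conventions, then we walk. For the energies, barriers are counted from the minimum at the reactant end of the path; unless something else is named they are given in electronic energy, in the gas phase, at B3LYP-D3(BJ)/def2-SVP. For the bonds, the bond orders are of Wiberg's kind, in the IAO basis.

The outline comes at once: the calculation finds that the path runs in one stage.

Now step onto the path and keep your eyes on the triangle. How long are the two sides that meet at C5, and what does the energy say? The calculation gives this much: 50% into the stretch of the path in which the bonds change, the electronic energy at B3LYP-D3(BJ)/def2-SVP in the gas phase stands at 39.7 kcal/mol above the minimum at the reactant end of the path; C5-C4 is 1.76 Å long (bond order 0.48), C5-N1 is 1.67 Å long (0.61).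

Where is the top? According to the calculation, the transition state comes at 60% of the stretch of the path in which the bonds change, and judged by how far the bond changes have come, the transition state is central.

How high is it? On the path itself the calculation gives a barrier of 41.1 kcal/mol in electronic energy above the minimum at the reactant end of the path at B3LYP-D3(BJ)/def2-SVP in the gas phase. With the second functional on the same geometries it gives a barrier of 36.0 kcal/mol in electronic energy above the minimum at the reactant end of the path at ωB97M-V/def2-TZVP//B3LYP-D3(BJ)/def2-SVP in the gas phase.

And the timing of the two bonds? The calculation places them like this: C5-C4 reaches half of its change at 55% of the stretch of the path in which the bonds change, and C5-N1 reaches half of its change at 55% of that stretch.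

Walk on past the top, toward the nitrile. Look again at the same two sides of the triangle, and at how each bond order stands. In the calculation, 76% into the stretch of the path in which the bonds change, the electronic energy at B3LYP-D3(BJ)/def2-SVP in the gas phase stands at 36.5 kcal/mol above the minimum at the reactant end of the path; C5-C4 is 1.58 Å long (bond order 0.83), C5-N1 is 1.99 Å long (0.22).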